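How far have the changing bonds of this step come at its saddle point, and how high is the barrier to reach it?

The step to be judged is `ClC[C:4](CCl)=[O+:8][O-:9].C1COC(C[OH:5])O1>>ClC[C:4](CCl)([O:8][OH:9])[O:5]CC1OCCO1`. The step drawn here, read from left to right, is an addition of the O-H bond of a single water or alcohol molecule across a carbonyl oxide, computed in the gas phase. Partner A is `[O-:9][O+:8]=[C:4](CCl)CCl`, which bears C4, O8 and O9, and partner B is `[OH:5]CC1OCCO1`, which bears H5 and O5.

In partner A, C4 bears two chloromethyl groups and a double bond to O8; O8 carries a formal positive charge and is bonded to O9, which carries a formal negative charge. In partner B, O5 bears H5 and is bonded to a methylene group. That methylene group stands on a five-membered ring with two oxygen atoms. Reading the two sides of the arrow, C4-O5 and O9-H5 form, O5-H5 breaks, and C4-O8 drops to a single bond. So O5 ends up on C4, and H5 moves from O5 to O9.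

How long are these bonds at the saddle point? The hydrogen starts out with O5-H5 measuring 0.99 Å at the reactant end of the path, and the optimised saddle point has lengths of 2.02 Å for C4-O5 and 1.43 Å for O9-H5 and 1.09 Å for O5-H5 at the transition state. The new bonds end with C4-O5 measuring 1.41 Å at the product end of the path and O9-H5 measuring 0.98 Å.

How far has each bond come? Charges are IAO charges and bond orders are Wiberg bond orders in the IAO basis, at B3LYP-D3(BJ)/def2-SVP. C4-O5 has covered 32% of the way to its product bond order at the transition state, O9-H5 has covered 25% of the way to its product bond order, and O5-H5 has covered 24% of the way to its product bond order. At the transition state, O9-H5 and O5-H5 are about equally far along, and along the path O9-H5 and O5-H5 change together. The three forming and breaking bonds have made 27% of their change in bond order on average at the transition state, and the saddle point is early. The three bonds show a synchronicity of 0.90 at the transition state, and along the path the bonds change in one stage.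

Which partner gives up charge on the way there? Partner B has given up 0.07 e of charge at the transition state, and partner A has taken up 0.07 e of charge at the transition state.

What does reaching this point cost? Unless something else is named, barriers are counted from the complex of the two partners and given in enthalpy, in the gas phase, at ωB97M-V/def2-TZVP//B3LYP-D3(BJ)/def2-SVP. The calculation gives a barrier of 6.2 kcal/mol at ωB97M-V/def2-TZVP//B3LYP-D3(BJ)/def2-SVP in the gas phase, in enthalpy, above the complex of the two partners.

Where does the step end? The path closes with a -33.4 kcal/mol reaction energy at ωB97M-V/def2-TZVP//B3LYP-D3(BJ)/def2-SVP in the gas phase, in enthalpy, between the minima at the two ends of the path.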